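Start at the reactant end of the path and trust only what is drawn: `FC(F)[C:5](C(F)F)=[O+:2][O-:3].C[OH:6]>>C[O:6][C:5](C(F)F)(C(F)F)[O:2][OH:3]`. What does the left side actually hold? In `FC(F)[C:5](C(F)F)=[O+:2][O-:3]`, C5 carries two difluoromethyl groups and a double bond to O2; O2 bears the formal plus charge and is bonded to O3, which bears the formal minus charge. In `C[OH:6]`, O6 carries a methyl group and H6. On the right stands one molecule, `C[O:6][C:5](C(F)F)(C(F)F)[O:2][OH:3]`, and reading along it the atoms run O6, C5, O2, O3, H6 in a single chain.

Count the changes from the drawing alone. C5-O6 forms, O3-H6 forms, O6-H6 breaks, and C5-O2 drops to a single bond. As drawn, from left to right, this step is an addition of the O-H bond of a single water or alcohol molecule across a carbonyl oxide, computed in the gas phase. The drawing leaves open how high the path climbs and how these bonds keep pace with one another, and those matters belong to the calculation. For its numbers, what follows is electronic energy at B3LYP-D3(BJ)/def2-SVP in the gas phase, with each barrier counted from the complex of the two partners, wherever nothing else is named. Throughout, the bond orders are of Wiberg's kind, in the IAO basis.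

Where do C5-O6, O3-H6 and O6-H6 stand on the climb? In the calculation, at 31% of the stretch of the path in which the bonds change, the electronic energy at B3LYP-D3(BJ)/def2-SVP in the gas phase is 2.1 kcal/mol above the complex of the two partners, with C5-O6 at 2.06 Å (bond order 0.29), O3-H6 at 1.58 Å (0.21), O6-H6 at 1.04 Å (0.66). Is that point the saddle point itself? 31% of the stretch of the path in which the bonds change lies before the transition state. And how high is the transition state? The climb comes out as a 2.1 kcal/mol barrier at B3LYP-D3(BJ)/def2-SVP in the gas phase, in electronic energy, above the complex of the two partners, and beside it stands a 2.2 kcal/mol barrier at ωB97M-V/def2-TZVP//B3LYP-D3(BJ)/def2-SVP in the gas phase, in electronic energy, above the complex of the two partners. Early or late, and by what measure? Early or late is judged here by the bond orders: on average the three forming and breaking bonds have come 21% of their way at the transition state (early under 40%, late over 60%), which makes it early; the place on the way, in per cent of the stretch, is a second measure.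

Now the hydrogen H6, which has to pass from O6 to O3. At the saddle point, does O3-H6 stand ahead of O6-H6? At the transition state, O3-H6 and O6-H6 are about equally far along. And along the whole path, do these two bonds change together or one after the other? Along the path O3-H6 and O6-H6 change together. Take that on trust? Where does O3-H6 reach the midpoint of its change? O3-H6 reaches half of its change at 46% of the stretch of the path in which the bonds change. And O6-H6? O6-H6 reaches half of its change at 47% of that stretch. And C5-O6, the bond drawn between the two molecules? C5-O6 reaches half of its change at 47% of that stretch. The path has a single stage.

What is left of O6-H6 further along, and what have C5-O6 and O3-H6 become? In the computed path, at 96% of the stretch of the path in which the bonds change, the electronic energy at B3LYP-D3(BJ)/def2-SVP in the gas phase is 35.8 kcal/mol below the complex of the two partners, with C5-O6 at 1.43 Å (bond order 0.94), O3-H6 at 0.98 Å (0.80), O6-H6 at 1.85 Å (0.06). The path goes on beyond the point at 96% of that stretch: the energy there is still 6.1 kcal/mol above the minimum at the product end of the path. For the whole step, the calculation gives a reaction energy of -41.9 kcal/mol at B3LYP-D3(BJ)/def2-SVP in the gas phase, in electronic energy, between the minima at the two ends of the path.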